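Which bonds change in the step `Fc1ccc([Se@:9]([CH2:5][CH3:1])=[O:4])cc1>>[CH2:1]=[CH2:5].Fc1ccc([Se:9][OH:4])cc1`, and how high is its barrier? The bond H1-O4 has to form, and the bonds H1-C1 and C5-Se9 have to break, while C1-C5 rises to a double bond. The step drawn here, read from left to right, is a selenoxide syn elimination.

The reactant `Fc1ccc([Se@:9]([CH2:5][CH3:1])=[O:4])cc1` is a single neutral molecule. Its selenium atom, Se9, carries three groups as drawn: an ethyl group through C5, a para-fluorophenyl ring through a ring carbon, and the oxygen O4 through a double bond. Se9 is drawn with a stereo mark, and it is the one stereocentre of the molecule. The ethyl group is a plain two-carbon chain: C5 is the methylene carbon on selenium and bears two hydrogens, and C1 is the terminal methyl carbon and bears three, of which H1 is the one that moves. O4 bears no hydrogen in the reactant and has no bond to carbon. Along the bonds as drawn, H1 and O4 are linked through C1, C5 and Se9. The fluorine stands on the ring carbon para to selenium. The benzene ring is drawn the same on both sides of the arrow.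

One molecule stands on the left and two stand on the right. The first is ethene, `[CH2:1]=[CH2:5]`, in which C1 and C5 each bear two hydrogens and share the new double bond. The second is the selenenic acid `[OH:4][Se:9]c1ccc(F)cc1`, in which Se9 bears the aryl ring and O4, now through a single bond, and O4 bears the former H1.

On geometries from B3LYP-D3(BJ)/def2-SVP throughout: electronic energies in the gas phase, with barriers from the reactant at its lowest located minimum. From B3LYP-D3(BJ)/def2-SVP to B3LYP-D3(BJ)/def2-TZVP this step's barrier goes from 19.1 kcal/mol to 21.9 kcal/mol: by +2.8 kcal/mol. The class's own record, 57 steps computed alike: a median move of +2.6 kcal/mol, eight of ten from +1.7 kcal/mol to +3.2 kcal/mol: this step lies inside that span. The barrier at B3LYP-D3(BJ)/def2-SVP with the class's median added came within 0.9 kcal/mol of the barrier at B3LYP-D3(BJ)/def2-TZVP in eight of ten or more of these steps: allow for as much on a next step of the class. This step's own sum, 21.7 kcal/mol, misses its barrier at B3LYP-D3(BJ)/def2-TZVP by 0.2 kcal/mol: within the allowance; without the median added the miss is 2.8 kcal/mol; this step is one of the 57 steps counted.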